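`COC(=O)[N:1]=[N+:2]=[N-:4].N#CC[CH:3]=[CH2:6]>>COC(=O)[N:1]1[N:2]=[N:4][CH2:6][C@@H:3]1CC#N`

`COC(=O)[N:1]=[N+:2]=[N-:4].COC[CH:3]=[CH2:6]>>COC[C@@H:3]1[N:1](C(=O)OC)[N:2]=[N:4][CH2:6]1`

The pair shown is made of two reactions of a single class: each time, from left to right as drawn, a 1,3-dipolar cycloaddition of an azide to an alkene.

One thing separates the two drawings: the group on C3, a cyanomethyl group in the cyanomethyl member and a methoxymethyl group in the methoxymethyl member. The left-hand side of each reaction holds two molecules. One is the azide, identical in both members, with the methyl ester group on N1 and the nitrogen chain running from N1 through N2 to N4, the end atom. The other is a terminal alkene, with C6 as its methylene end and C3 as the inner alkene carbon. The right-hand side of each reaction is a single molecule, built around a five-membered ring of N1, N2, N4, C6 and C3. Two bonds stand on the right-hand side that the left-hand side does not have: N1-C3 and N4-C6. Neither reaction breaks a bond outright as drawn. N1-N2 drops to a single bond, and C3-C6 drops to a single bond. On both sides the varied group stands directly on C3, an atom whose bonds change. It joins C3 through a methylene carbon, and that carbon carries the cyano group in the cyanomethyl member and the methoxy group in the methoxymethyl member.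

One definition serves both members: right-hand side less left-hand side, taken between the separate, relaxed molecules of the two sides; what is compared throughout is the electronic reaction energy at B3LYP-D3(BJ)/def2-SVP; the four numbers rest on the structures optimised in the gas phase; lower means further towards the negative; at 1.0 kcal/mol or less apart, two reaction energies are too close to call. In the gas phase, -30.6 kcal/mol is computed as the reaction energy of the cyanomethyl member, -32.5 kcal/mol as that of the methoxymethyl member; the two differ by 1.9 kcal/mol, with the methoxymethyl member the lower. For the reaction energy in a conductor-like polarizable continuum model of acetonitrile the calculation returns -33.0 kcal/mol for the cyanomethyl member and -34.4 kcal/mol for the methoxymethyl member, so that the methoxymethyl member lies 1.4 kcal/mol lower. The difference, the methoxymethyl member's reaction energy less the cyanomethyl member's, is what a formal exchange would cost or give: the methoxymethyl member's reaction forwards together with the cyanomethyl member's backwards. On going from the gas phase to the conductor-like model of acetonitrile the reaction energy of the cyanomethyl member shifts by -2.4 kcal/mol, the one of the methoxymethyl member by -1.9 kcal/mol; the difference between the two changes by 0.5 kcal/mol, from -1.9 kcal/mol to -1.4 kcal/mol. For this class the count runs over 837 pairs, which draw on 758 reactions: signs aside, the median is 1.0 kcal/mol for a reaction energy's shift and 0.5 kcal/mol for a difference's change, and 1.3 kcal/mol bounds the change in eight pairs out of ten; 574 pairs can be ranked in the gas phase, and in the conductor-like model of acetonitrile the ranking is unchanged in 505, reversed in 8 and lost, as too close, in 61; the pairs counted for the class include this pair. For one more pair from the class, the difference in the gas phase is kept as the estimate in the conductor-like model of acetonitrile, with 1.3 kcal/mol either way covering eight cases out of ten; the ranking is kept in 505 of 574 ranked pairs; for a single reaction energy the median shift is 1.0 kcal/mol: at least twice a difference's 0.5 kcal/mol; what is measured is the change of medium, not the error of the continuum model. Carried over unchanged, this pair's difference would be off by 0.5 kcal/mol, within the 1.3 kcal/mol allowed; the methoxymethyl member stays the lower member, in the gas phase and in the conductor-like model of acetonitrile.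

How often such an estimate holds was counted on some computed cases of the class; for further cases it may hold less often.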